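`C1CC([C:7]([CH:1]=[C:6]=[O:9])=[O:5])C1.CO[C:2]#[CH:4]>>CO[c:2]1[o:5][c:7](C2CCC2)[cH:1][c:6](=[O:9])[cH:4]1`

`C1CC([C:7]([CH:1]=[C:6]=[O:9])=[O:5])C1.C[C:2]#[CH:4]>>C[c:2]1[o:5][c:7](C2CCC2)[cH:1][c:6](=[O:9])[cH:4]1`

Taken from left to right as drawn, the one reaction is a [4+2] cycloaddition of an alpha-oxoketene with an alkyne to a 4H-pyran-4-one and so is the other.

The methoxy member and the methyl member share one alpha-oxoketene on the left-hand side: C7 carries the cyclobutyl ring and the carbonyl oxygen O5 and is joined to C1, and C1 is joined through C6 to O9. The partner on the left is in each case a terminal alkyne, with C2 triple-bonded to C4 and a hydrogen on C4. The right-hand side of each reaction is one molecule with a ring of six atoms. That ring runs through O5, C2, C4, C6, C1 and C7, with O9 as a carbonyl oxygen on C6. Two bonds form in both members, O5-C2 and C6-C4, and no bond breaks. O5-C7 drops to a single bond, C1-C6 drops to a single bond, and C7-C1 rises to a double bond. The triple bond C2-C4 is drawn as a double bond on the right-hand side. The one group that is changed stands on C2, an atom of the new bond O5-C2: a methoxy group, attached through its oxygen, in the methoxy member, and a methyl group in the methyl member. It stays on C2 on both sides, an alkyne carbon on the left-hand side and the ring carbon next to O5 on the right-hand side.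

Only the level changes; the reaction energies stay electronic and in the gas phase; the same structures, those optimised at B3LYP-D3(BJ)/def2-SVP, are used at both levels; both reaction energies are defined alike: the difference between the separate, relaxed molecules of the two sides, with the left-hand side subtracted; two reaction energies within 1.0 kcal/mol of each other are too close to call; otherwise the more negative one is named as the lower.

Taken at B3LYP/def2-SVP, the reaction energy is -71.0 kcal/mol in the methoxy member's case and -58.9 kcal/mol in the methyl member's; the two differ by 12.1 kcal/mol, with the methoxy member the lower.

The methoxy member's reaction energy at B3LYP-D3(BJ)/def2-SVP amounts to -76.2 kcal/mol, the methyl member's to -64.1 kcal/mol; the methoxy member's reaction energy is the lower of the two, by 12.1 kcal/mol.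

The difference, the methyl member's reaction energy less the methoxy member's, is itself a reaction energy: that of a formal exchange, the methyl member's reaction run forwards and the methoxy member's run backwards.

The step from B3LYP/def2-SVP to B3LYP-D3(BJ)/def2-SVP changes the reaction energy of the methoxy member by -5.2 kcal/mol and that of the methyl member by -5.2 kcal/mol; the difference is +12.1 kcal/mol both times: unchanged to the tenth.

Within the class (333 counted pairs from 229 reactions), 0.3 kcal/mol is the median size of a difference's change, 6.0 kcal/mol that of a reaction energy's shift; in eight pairs out of ten the change is 0.9 kcal/mol or less; a lower member can be named at B3LYP/def2-SVP in 228 pairs: at B3LYP-D3(BJ)/def2-SVP the same member is lower in 212, the other in none, and the call is too close in 16; this pair was itself counted.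

Looking ahead to the next pair of this class, carry the difference at B3LYP/def2-SVP over unchanged; eight times out of ten the difference at B3LYP-D3(BJ)/def2-SVP lies within 0.9 kcal/mol of that; in 212 of the 228 ranked pairs the lower member stays the same; the 0.3 kcal/mol of a difference compares with 6.0 kcal/mol for a reaction energy on its own: at least double; the accuracy of either level is not what these counts test.

In this pair the difference is the same to the tenth at both settings, within the rule's 0.9 kcal/mol; the methoxy member stays the lower member, at B3LYP/def2-SVP and at B3LYP-D3(BJ)/def2-SVP.

How often such an estimate holds was counted on some computed cases of the class; for further cases it may hold less often.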